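`[CH:5]#[N+:8][O-:7].C[C:3](c1ccc(OC(F)(F)F)cc1)=[S:6]>>C[C@@:3]1(c2ccc(OC(F)(F)F)cc2)[O:7][N:8]=[CH:5][S:6]1`

`Cl[C:5]#[N+:8][O-:7].C[C:3](c1ccc(OC(F)(F)F)cc1)=[S:6]>>C[C@:3]1(c2ccc(OC(F)(F)F)cc2)[O:7][N:8]=[C:5](Cl)[S:6]1`

One class holds both reactions shown: taken from left to right as drawn, either one is a 1,3-dipolar cycloaddition of a nitrile oxide to a thiocarbonyl group.

The hydrogen member and the chloro member share one partner: on the left-hand side of each stands the same molecule, in which C3 carries a methyl group and a phenyl ring with a trifluoromethoxy group in the para position, and is joined to S6 by a double bond. Beside it stands a nitrile oxide, a chain of three atoms: C5 is joined to N8 by a triple bond and N8 to O7 by a single bond, with a formal positive charge on N8 and a formal negative charge on O7. On the right-hand side of each stands one molecule, with a ring of five atoms: C3, O7, N8, C5 and S6, in that order. The right-hand side has two bonds that the left-hand side lacks: C5-S6 and O7-C3. S6-C3 drops to a single bond. C5-N8, triple on the left, is a double bond on the right. The formal charges on N8 and O7 are gone. The one group that is changed stands on C5: the hydrogen member has a hydrogen atom there, the chloro member a chlorine atom. On the left-hand side this group sits on the terminal carbon of the nitrile oxide, an atom whose bonds change. On the right-hand side it sits on that same atom, a ring carbon between N8 and S6.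

The level B3LYP-D3(BJ)/def2-SVP and electronic energy are common to the four reaction energies; for both members the reaction energy is taken between the separate, relaxed molecules of the two sides, right-hand side less left-hand side; lower means more negative or less positive, and a lower member is named only where the two differ by more than 1.0 kcal/mol; the four numbers rest on the structures optimised in the gas phase.

The hydrogen member's reaction energy in the gas phase amounts to -36.6 kcal/mol, the chloro member's to -44.8 kcal/mol; the chloro member's reaction energy is the lower of the two, by 8.2 kcal/mol.

In a conductor-like polarizable continuum model of acetonitrile the hydrogen member shows a reaction energy of -34.8 kcal/mol, the chloro member one of -43.3 kcal/mol; the difference comes to 8.5 kcal/mol, and the lower value belongs to the chloro member.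

The difference, the chloro member's reaction energy less the hydrogen member's, is itself a reaction energy: that of a formal exchange, the chloro member's reaction run forwards and the hydrogen member's run backwards.

Between the gas phase and the conductor-like model of acetonitrile the shifts in reaction energy are +1.8 kcal/mol for the hydrogen member, +1.5 kcal/mol for the chloro member; with its sign, the difference is -8.2 kcal/mol before and -8.5 kcal/mol after the change, 0.3 kcal/mol apart.

For 83 counted pairs from 59 reactions of the class, by size, reaction energies shift by 2.1 kcal/mol in the median and differences change by 0.2 kcal/mol; eight in ten differences change by no more than 0.9 kcal/mol; 55 pairs can be ranked in the gas phase, and in the conductor-like model of acetonitrile the ranking is unchanged in 53, reversed in none and lost, as too close, in 2; this pair was itself counted for the class.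

In the case of one more pair from this class, estimate the difference in the conductor-like model of acetonitrile by the one in the gas phase; eight times out of ten the two lie within 0.9 kcal/mol; the ranking is kept in 53 of 55 ranked pairs; for a single reaction energy the median shift is 2.1 kcal/mol: at least twice a difference's 0.2 kcal/mol; the 0.9 kcal/mol reflects how the differences scatter, not how accurate the continuum model is.

This pair's own difference changes by 0.3 kcal/mol between the two settings, within the rule's 0.9 kcal/mol; the chloro member stays the lower member, in the gas phase and in the conductor-like model of acetonitrile.

How often such an estimate holds was counted on some computed cases of the class; for further cases it may hold less often.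

B3LYP-D3(BJ)/def2-SVP puts the gas-phase reaction energies too high: on the same geometries ωB97M-V/def2-TZVP gives -45.0 kcal/mol for the hydrogen member and -54.7 kcal/mol for the chloro member.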